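The case opens at the reactant end of the path, with the two partners as drawn: the amine borane `[BH3-:7][NH3+:8]` and the ketone `COC[C:1](c1cc(F)cc(F)c1)=[O:6]`. The reaction under discussion is `[BH3-:7][NH3+:8].COC[C:1](c1cc(F)cc(F)c1)=[O:6]>>[BH2:7][NH2:8].COC[C@H:1](c1cc(F)cc(F)c1)[OH:6]`. As drawn, from left to right, this step is a transfer of two hydrogens from an amine borane to a carbonyl group.

In the amine borane, B7 and N8 are bonded to each other; B7 carries H7 among its hydrogens and N8 carries H8 among its hydrogens. Formally, boron bears the negative charge and nitrogen the positive one. In the ketone, C1 is the carbonyl carbon: it is double-bonded to O6 and carries a methoxymethyl group and a difluorophenyl ring. The drawing asks for the following changes. H8-O6 forms and H8-N8 breaks, which moves H8 from nitrogen to oxygen. H7-C1 forms and B7-H7 breaks, which moves H7 from boron to carbon. C1-O6 drops to a single bond, and C1 becomes a stereocentre in the alcohol `COC[C@@H](O)c1cc(F)cc(F)c1`, with `BN` as the other product. Two matters are left open by the drawing: the place of the transition state, and the order of the bond changes.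

To read the path, two conventions are needed. Here, energies are given in electronic energy at B3LYP-D3(BJ)/def2-SVP in the gas phase, unless something else is named, and a barrier is counted from the complex of the two partners. Likewise, the bond orders are of Wiberg's kind, in the IAO basis.

Where does the transition state lie? The transition state comes at 38% of the stretch of the path in which the bonds change. The bonds to look at there are the four that involve H8 and H7. In the calculation, at 38% of the stretch of the path in which the bonds change the electronic energy at B3LYP-D3(BJ)/def2-SVP in the gas phase is 13.6 kcal/mol above the complex of the two partners, with H8-O6 at 1.35 Å (bond order 0.31), H7-C1 at 1.40 Å (0.41), H8-N8 at 1.16 Å (0.59), B7-H7 at 1.37 Å (0.51). The calculation finds a barrier in electronic energy above the complex of the two partners at B3LYP-D3(BJ)/def2-SVP in the gas phase that comes to 13.6 kcal/mol. Beside it stands a barrier in electronic energy above the complex of the two partners at ωB97M-V/def2-TZVP//B3LYP-D3(BJ)/def2-SVP in the gas phase that comes to 15.7 kcal/mol.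

How far have the bond changes come at that saddle point? Judged by how far the bond changes have come at the transition state, 38% on average (under 40% early, over 60% late), the transition state is early; the per cent of the stretch says where it lies on the way, which is another measure. Which of the two bonds that break has come further at the transition state? At the transition state, H8-N8 is less advanced than B7-H7. And the two bonds at H7, B7-H7 and H7-C1? At the transition state, B7-H7 and H7-C1 are about equally far along.

Do H8-O6 and H8-N8 change together or one after the other? Along the path H8-O6 and H8-N8 change together. For the pair at H8, H8-O6 is half changed at 43% of the stretch of the path in which the bonds change, and H8-N8 is half changed at 43% of that stretch. For the pair at H7, B7-H7 is half changed at 39% of that stretch, and H7-C1 is half changed at 40% of that stretch. Along the path the bonds change in one stage.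

H8-N8 and B7-H7 are the bonds to watch at the next point. There, at 96% of the stretch of the path in which the bonds change the electronic energy at B3LYP-D3(BJ)/def2-SVP in the gas phase is 5.5 kcal/mol below the complex of the two partners, with H8-O6 at 0.97 Å (bond order 0.80), H7-C1 at 1.11 Å (0.85), H8-N8 at 1.95 Å (0.08), B7-H7 at 1.89 Å (0.07). The point at 96% of that stretch is not the path's end: its energy stands 7.3 kcal/mol above the minimum at the product end of the path. Over the step, the calculation gives a -12.8 kcal/mol reaction energy in electronic energy between the minima at the two ends of the path at B3LYP-D3(BJ)/def2-SVP in the gas phase.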